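`O[C:7]([C:9](=[O:1])[NH:8]O)=[CH2:2]`

A: Two bonds carry this step. N8-C2 forms and N8-C9 breaks. The reactant is `C=C(O)C(=O)NO`, written with labels as `O[C:7]([C:9](=[O:1])[NH:8]O)=[CH2:2]`, and the product is `O=C=C(O)CNO`.

B: Let me read that from the drawing. N8 bears a hydroxyl group and sits on the carbonyl carbon C9. C9 is joined to C7, which bears its own hydroxyl group, and C7 is doubly bonded to the methylene end C2. So N8 leaves C9 and lands on C2?

A: Yes. C7-C2 drops to a single bond and C9-C7 rises to a double bond. C9 keeps O1 and ends with a double bond on each side.

B: Which atoms make up the reacting ring at the saddle point?

A: N8, C9, C7 and C2, a ring of four atoms at the saddle point.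

B: Then two questions are open. How high is the barrier at the level where the geometries were found? And how much does that number move when other levels are put on those same geometries?

A: The convention comes in ahead of any energy: the level is B3LYP-D3(BJ)/def2-SVP in the gas phase and the energies are given in electronic energy, unless something else is named; a barrier is counted from the minimum at the reactant end of the path.

B: Go on with the barriers, one functional after another.

A: The calculation gives this much: with the saddle point and the minima on both sides kept as optimised at B3LYP-D3(BJ)/def2-SVP, the barrier in electronic energy above the minimum at the reactant end of the path in the gas phase comes to 63.5 kcal/mol at B3LYP/def2-SVP, 64.5 kcal/mol at M06-2X/def2-TZVP and 63.3 kcal/mol at B3LYP-D3(BJ)/def2-SVP.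

B: What about the reaction energies?

A: At the geometry's own level the calculation gives a reaction energy of 27.5 kcal/mol in electronic energy between the minima at the two ends of the path at B3LYP-D3(BJ)/def2-SVP in the gas phase. The single point with the same functional gives a reaction energy of 27.3 kcal/mol in electronic energy between the minima at the two ends of the path at B3LYP/def2-SVP//B3LYP-D3(BJ)/def2-SVP in the gas phase. The other functional gives a reaction energy of 23.7 kcal/mol in electronic energy between the minima at the two ends of the path at M06-2X/def2-TZVP//B3LYP-D3(BJ)/def2-SVP in the gas phase.

B: Now the shifts of the barrier against the geometry's own level, in the same order.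

A: For the level that shares the functional, going from B3LYP-D3(BJ)/def2-SVP to B3LYP/def2-SVP//B3LYP-D3(BJ)/def2-SVP, in electronic energy in the gas phase, moves the barrier, counted from the minimum at the reactant end of the path, by 0.2 kcal/mol, which counts as about the same.

B: And for the other functional?

A: There, going from B3LYP-D3(BJ)/def2-SVP to M06-2X/def2-TZVP//B3LYP-D3(BJ)/def2-SVP, in electronic energy in the gas phase, raises the barrier, counted from the minimum at the reactant end of the path, by 1.2 kcal/mol.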